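The forecaster's first thought began with a drawing of the step. The drawing is `C[N:3](C)[C:8]#N.N/[N:2]=[CH:7]/N>>C[N:3](C)[N:2](N)[CH:7](N)[C:8]#N`. The forecaster thought of an exchange among four centers. Partner A is `C[N:3](C)[C:8]#N`, which bears N3 and C8, and partner B is `N/[CH:7]=[N:2]/N`, which bears N2 and C7.

Which bonds have to change? In partner A, N3 carries two methyl groups and is bonded to C8, the carbon of the cyano group. In partner B, N2 carries an amino group and is double-bonded to C7, which carries a second amino group. In the product, C8-C7 forms and N3-N2 forms, N3-C8 breaks, and C7-N2 drops to a single bond.

How hard should that exchange be? The forecaster judged a four-center passage poorly suited to a concerted step. It argued that the lone pair on N3 would spread into the cyano group. That sharing should give N3-C8 partial double-bond character and make it unusually strong. The forecaster thought the new C8-C7 bond would be worth a good deal. N3-N2 should be weak, joining two nitrogens that each carry a lone pair. Partner B would also give up its conjugation. A strong bond to break and a weak one to make should fix the height of the barrier.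

Where should the saddle point lie? The forecaster concluded that the step would run uphill and that its saddle point would sit late. It expected C8-C7 to stay stretched against its final value, since carbon-carbon bond formation should lag. It expected N3-N2 to be the shorter forming bond, since the nitrogen atoms are smaller and that bond should be nearer completion.

How high is the barrier? What follows is electronic energy at ωB97M-V/def2-TZVP on geometries from B3LYP-D3(BJ)/def2-SVP in the gas phase wherever nothing else is named, with each barrier counted from the separated molecules. For the step as drawn, the calculation gives a 63.6 kcal/mol barrier in electronic energy above the separated molecules at ωB97M-V/def2-TZVP//B3LYP-D3(BJ)/def2-SVP in the gas phase. The blind forecast of 50.0 kcal/mol for the barrier in electronic energy above the separated molecules at ωB97M-V/def2-TZVP//B3LYP-D3(BJ)/def2-SVP in the gas phase came out 13.6 kcal/mol too low.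

What do the forming bonds look like at the top of that climb? The optimised structure has C8-C7 measuring 1.56 Å at the transition state, beside C8-C7 measuring 1.49 Å at the product end of the path. The blind forecast of 2.00 Å for C8-C7 at the transition state came out 0.44 Å too long.

The second forming bond comes next. The same structure has N3-N2 measuring 2.01 Å, beside N3-N2 measuring 1.41 Å at the product end of the path. The blind forecast of 1.90 Å for N3-N2 at the transition state came out 0.11 Å too short, which counts as a hit.

And the bond that breaks? The path shows N3-C8 measuring 1.33 Å at the reactant end of the path, then N3-C8 measuring 1.55 Å at the transition state.

What motion carries the structure across the saddle? The computed mode is a single imaginary frequency of 351i cm-1. Of the stretching of the three forming and breaking bonds in the imaginary mode, N3-N2 makes up 72%. The share of the breaking bond is given in the same way: of the stretching of the three forming and breaking bonds in the imaginary mode, N3-C8 makes up 23%.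

Which way does charge travel between the partners? The orbitals open this question: the gap from the HOMO of partner B to the LUMO of partner A at B3LYP-D3(BJ)/def2-SVP, 6.2 eV, is smaller than the gap from the HOMO of partner A to the LUMO of partner B at B3LYP-D3(BJ)/def2-SVP, 7.6 eV. Bond orders are Wiberg bond orders in the IAO basis and charges are IAO charges, at B3LYP-D3(BJ)/def2-SVP. At the saddle point, partner B has given up 0.21 e of charge at the transition state, and partner A has taken up 0.21 e of charge at the transition state. On the atom N2 the calculation has -0.26 e on N2 at the reactant end of the path, then -0.10 e on N2 at the transition state. On C8 it has 0.20 e on C8 at the reactant end of the path, then 0.11 e on C8 at the transition state.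

How far has each bond come, then? The bond order of C8-C7 at the transition state, 0.85, is larger than that of N3-N2, 0.46. The remaining two bonds show an N3-C8 bond order of 0.74 at the transition state and a C7-N2 bond order of 0.95. C8-C7 has made 86% of its change in bond order. N3-N2 has made 47% of its change in bond order. The forecast that N3-N2 would be the shorter forming bond and nearer completion does not hold. N3-C8 has made 40% of its change in bond order. On average the three forming and breaking bonds stand at 57% of their change in bond order. The blind forecast that the transition state would be late does not hold: this is a central transition state.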